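Which bonds, named by their atom labels, have to be made and which broken in `Clc1cccc([C:6]([CH:5]=[C:7]=[O:4])=[O:2])c1.C[C:3]#[CH:10]>>C[c:3]1[o:2][c:6](-c2cccc(Cl)c2)[cH:5][c:7](=[O:4])[cH:10]1`? As drawn, from left to right, this step is a [4+2] cycloaddition of an alpha-oxoketene with an alkyne to a 4H-pyran-4-one. Start with the left side, where you have two molecules. One of them, `[O:4]=[C:7]=[CH:5][C:6](=[O:2])c1cccc(Cl)c1`, is the alpha-oxoketene: C7 is the ketene carbon, double-bonded to O4 and to C5; C5 carries one hydrogen and is joined to C6; C6 is a ketone carbon, double-bonded to O2, and bears a meta-chlorophenyl ring. The other, `[CH:10]#[C:3]C`, is propyne: C3 and C10 share the triple bond, C3 bears the methyl group and C10 carries one hydrogen. What stands on the right? One molecule, `C[c:3]1[cH:10][c:7](=[O:4])[cH:5][c:6](-c2cccc(Cl)c2)[o:2]1`, with a six-membered ring of one oxygen and five carbons. Which bonds are new there? You find two: O2-C3 forms between the ketone oxygen and the methyl-bearing alkyne carbon, and C7-C10 forms between the ketene carbon and the alkyne carbon with the hydrogen. Which are gone? As drawn, no bond breaks, and every atom stays joined to its partners. What you see instead is a change in bond order among those partners. O2-C6 drops to a single bond. C5-C7 drops to a single bond. C6-C5 rises to a double bond. C3-C10, triple on the left, is drawn as a double bond on the right. Where does the carbonyl of the new ring sit? It sits on C7, with O4 outside the ring. The energies are electronic, in the gas phase; the two levels differ in how the energy is computed, not in the structures: the geometries are those of B3LYP-D3(BJ)/def2-SVP; reaction energies are differences between the separate, relaxed molecules of the two sides. This step's reaction energy is -63.7 kcal/mol at B3LYP-D3(BJ)/def2-SVP and -56.5 kcal/mol at B3LYP-D3(BJ)/def2-TZVP: the reaction energy shifts by +7.2 kcal/mol. For this class (277 counted steps), the same change of level shifts the reaction energy by +7.7 kcal/mol in the median, by +7.0 kcal/mol to +8.8 kcal/mol in eight of ten; this step, one of those counted, lies inside that span. Given a further step of the class, add 7.7 kcal/mol to its reaction energy at B3LYP-D3(BJ)/def2-SVP to estimate the one at B3LYP-D3(BJ)/def2-TZVP, with a margin of 1.1 kcal/mol (how far that span reaches from its median); the margin tells how well the one level can stand in for the other in this class, not how accurate either is. On this step: -63.7 kcal/mol plus 7.7 kcal/mol gives -56.0 kcal/mol; the calculation at B3LYP-D3(BJ)/def2-TZVP has -56.5 kcal/mol, 0.5 kcal/mol away, inside the margin.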